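The forecaster thought of two oxygens set at the two ends of a conjugated chain. I write the step down: `CC[C:5](=[O:6])/[C:2](OC(=O)OC)=[C:1](/C)[O:3][SiH3:4]>>CC/[C:5]([O:6][SiH3:4])=[C:2](\OC(=O)OC)[C:1](C)=[O:3]`.

As drawn, from left to right, this step is a 1,5-shift of a silyl group between the two oxygens of a silyl enol ether of a 1,3-dicarbonyl compound.

I read the drawing for myself and commit to it. In the reactant the silicon sits on O3. O3 sits on C1, and C1 also carries a methyl group. C1 is double-bonded to C2. C2 carries the carbonate group. C5 is joined to C2, carries an ethyl group and is double-bonded to O6. So two bonds are settled by the drawing: O6-Si4 forms and O3-Si4 breaks. The chain has to answer that. C1-O3 rises to a double bond. C2-C1 drops to a single bond. C5-C2 rises to a double bond. O6-C5 drops to a single bond.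

I keep every number back until the forecaster's reasoning is told. The forecaster reasoned that the methyl on C1 and the ethyl on C5 were simple alkyl groups of nearly equal donor strength. It reasoned that reactant and product would be almost equal in energy. The forecaster pictured silicon expanding its coordination at the transition state. The silicon would become roughly trigonal bipyramidal, with the two oxygens apical and the three hydrogens equatorial. The forecaster judged the barrier from the small silyl group and the preorganized cyclic arrangement. Both silicon-oxygen distances should be stretched beyond a normal single bond. The breaking bond to O3 should be marginally longer than the forming bond to O6. The forecaster concluded that the two alkyl groups should make the transition state essentially symmetric and central.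

Now I turn to the calculation, one item at a time. What does the path look like? The path runs in one stage. The saddle point on it has a single imaginary frequency of 270i cm-1. Of the stretching of the two forming and breaking bonds in the imaginary mode, O6-Si4 makes up 49%.

Now I need energies. Barriers are counted from the reactant at its lowest located minimum; unless something else is named they are given in electronic energy, in the gas phase, at ωB97M-V/def2-TZVP//B3LYP-D3(BJ)/def2-SVP. I settle the two ends of the step before the climb. For the overall step the calculation has a reaction energy of 0.0 kcal/mol in electronic energy between the separate, relaxed molecules of the two sides at ωB97M-V/def2-TZVP//B3LYP-D3(BJ)/def2-SVP in the gas phase.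

I ask about the surroundings next, one polar and one apolar case. Going from the gas phase to the SMD (solvation model based on density) continuum model of acetonitrile at B3LYP-D3(BJ)/def2-SVP, in electronic energy, lowers the barrier, counted from the reactant at its lowest located minimum, by 1.4 kcal/mol. Going from the gas phase to the SMD (solvation model based on density) continuum model of toluene at B3LYP-D3(BJ)/def2-SVP, in electronic energy, moves the barrier, counted from the reactant at its lowest located minimum, by 0.6 kcal/mol, which counts as about the same.

How high is the climb, then, as the method changes? Keeping the structures of the saddle point and of the minima on both sides as B3LYP-D3(BJ)/def2-SVP gave them, the barrier in electronic energy above the reactant at its lowest located minimum in the gas phase is 5.3 kcal/mol at B3LYP-D3(BJ)/def2-SVP, 4.5 kcal/mol at B3LYP-D3(BJ)/6-31G(d), 5.7 kcal/mol at B3LYP-D3(BJ)/def2-TZVP, 5.8 kcal/mol at ωB97X-D/def2-SVP and 5.9 kcal/mol at ωB97M-V/def2-TZVP. The blind forecast of 17.0 kcal/mol for the barrier in electronic energy above the reactant at its lowest located minimum at ωB97M-V/def2-TZVP//B3LYP-D3(BJ)/def2-SVP in the gas phase came out 11.1 kcal/mol too high.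

On to the geometry. How long are the bonds to silicon at the top? I start with the bond that forms. The product carries O6-Si4 at 1.72 Å at the product end of the path. The saddle point carries O6-Si4 at 1.90 Å at the transition state. The forecast of 1.95 Å for O6-Si4 came out 0.05 Å too long, which counts as a hit.

Now the bond that breaks. The reactant carries O3-Si4 at 1.73 Å at the reactant end of the path. The saddle point carries O3-Si4 at 1.90 Å at the transition state. The forecast of 1.98 Å for O3-Si4 came out 0.08 Å too long, which counts as a hit. O6-Si4 at the transition state, 1.90 Å, and O3-Si4, 1.90 Å, are about the same.

Lengths are one measure, and I want a second. By bond order is meant the Wiberg bond order in the IAO basis, by charge the IAO charge, at B3LYP-D3(BJ)/def2-SVP. The two bonds to silicon show O6-Si4 with a bond order of 0.47 at the transition state and O3-Si4 with a bond order of 0.47. Along the carbon chain the saddle point has C5-C2 with a bond order of 1.32 and C2-C1 with a bond order of 1.31. The two carbon-oxygen bonds stand with C1-O3 with a bond order of 1.40 and O6-C5 with a bond order of 1.39.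

I check each atom at the two points of the path. For the oxygen that starts with the silicon, the calculation sets a charge of -0.52 e on O3 at the reactant end of the path beside a charge of -0.46 e on O3 at the transition state. For the oxygen that receives it, I find a charge of -0.44 e on O6 at the reactant end of the path beside a charge of -0.47 e on O6 at the transition state. For the silicon itself, I find a charge of 0.86 e on Si4 at the reactant end of the path beside a charge of 0.85 e on Si4 at the transition state.

One question is left: how far has each bond come at the top? O6-Si4 stands at 59% of its change in bond order. O3-Si4 stands at 39% of its change in bond order. On average the two forming and breaking bonds stand at 49% of their change in bond order. On the look of the saddle point as a whole, the blind forecast that the transition state would be central holds: this is a central transition state.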